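Exam question: for the step `C/[CH:4]=[CH:7]/[CH:3]=[CH2:2].C/[N:9]=[CH:5]/C1CC1>>C[C@@H:4]1[CH:7]=[CH:3][CH2:2][C@@H:5](C2CC2)[N:9]1C`, how high is the barrier on one set of structures at each of four levels, and how far apart do those numbers lie?

Answer. Two new bonds have to be made, C2-C5 and C4-N9, and the drawing shows no bond broken outright. C2 is the unsubstituted methylene end of the diene, and C4 is its other end, which carries a methyl group. In the second molecule C5 is the carbon of the carbon-nitrogen double bond and carries the cyclopropyl group, while N9 is the nitrogen and carries a methyl group of its own. C5-N9 drops to a single bond. C2-C3 drops to a single bond, and so does C7-C4. C3-C7 rises to a double bond. The ring of the product holds C2, C3, C7, C4, N9 and C5, six atoms in all, and its one carbon-carbon double bond lies between C3 and C7.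

The step drawn here, read from left to right, is a hetero-Diels-Alder reaction of a diene with a heterodienophile.

The saddle point and the minima on both sides were optimised at B3LYP-D3(BJ)/def2-SVP, the geometry's own level. Every other level is a single point on those geometries. At the saddle point the reacting atoms form a ring of six atoms, and the transition state is exo.

Three questions are open. How high is the barrier at each level? What reaction energy does each level give? And by how much does each barrier stand apart from the one at the geometry's own level?

Energies are given in electronic energy at B3LYP-D3(BJ)/def2-SVP in the gas phase and a barrier is counted from the separated molecules, unless something else is named. The reference value on these structures is a barrier of 18.6 kcal/mol in electronic energy above the separated molecules at B3LYP-D3(BJ)/def2-SVP in the gas phase. The first single point yields a barrier of 19.8 kcal/mol in electronic energy above the separated molecules at B3LYP-D3(BJ)/6-31G(d)//B3LYP-D3(BJ)/def2-SVP in the gas phase. The second brings a barrier of 16.1 kcal/mol in electronic energy above the separated molecules at PBE0-D3(BJ)/def2-SVP//B3LYP-D3(BJ)/def2-SVP in the gas phase. The third single point, on the same saddle point, comes out as a barrier of 19.4 kcal/mol in electronic energy above the separated molecules at PBE0-D3(BJ)/def2-TZVP//B3LYP-D3(BJ)/def2-SVP in the gas phase.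

Now the reaction energies, in the same sequence of levels. For the step as a whole the calculation finds a reaction energy that comes to -29.2 kcal/mol in electronic energy between the separate, relaxed molecules of the two sides at B3LYP-D3(BJ)/def2-SVP in the gas phase. The first single point supplies a reaction energy that comes to -27.5 kcal/mol in electronic energy between the separate, relaxed molecules of the two sides at B3LYP-D3(BJ)/6-31G(d)//B3LYP-D3(BJ)/def2-SVP in the gas phase. The second brings a reaction energy that comes to -38.6 kcal/mol in electronic energy between the separate, relaxed molecules of the two sides at PBE0-D3(BJ)/def2-SVP//B3LYP-D3(BJ)/def2-SVP in the gas phase, and the third a reaction energy that comes to -31.7 kcal/mol in electronic energy between the separate, relaxed molecules of the two sides at PBE0-D3(BJ)/def2-TZVP//B3LYP-D3(BJ)/def2-SVP in the gas phase.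

That leaves the shifts of the barrier against the geometry's own level. From B3LYP-D3(BJ)/def2-SVP to B3LYP-D3(BJ)/6-31G(d)//B3LYP-D3(BJ)/def2-SVP the barrier, counted from the separated molecules, rises by 1.2 kcal/mol; both barriers are in electronic energy in the gas phase. Next, from B3LYP-D3(BJ)/def2-SVP to PBE0-D3(BJ)/def2-SVP//B3LYP-D3(BJ)/def2-SVP the barrier, counted from the separated molecules, falls by 2.5 kcal/mol; both barriers are in electronic energy in the gas phase. Finally, from B3LYP-D3(BJ)/def2-SVP to PBE0-D3(BJ)/def2-TZVP//B3LYP-D3(BJ)/def2-SVP the barrier, counted from the separated molecules, moves by 0.8 kcal/mol: the two values count as about the same; both barriers are in electronic energy in the gas phase.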